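`C/[N:8]=[C:9](\C(F)F)[N:6]=[N+:4]=[N-:5]`

A: Start with what sits on the reacting atoms. N8 carries a methyl group and is drawn with a double bond to C9. C9 carries a difluoromethyl group and, through N6, an azide chain that runs on to N4 and ends at N5. N4 bears the formal positive charge and N5 the formal negative charge. The step as drawn is `C/[N:8]=[C:9](\C(F)F)[N:6]=[N+:4]=[N-:5]>>C[n:8]1[c:9](C(F)F)[n:6][n:4][n:5]1`. The step drawn here, read from left to right, is an azide-tetrazole ring closure.

B: What does the drawing demand of these atoms? Which atom of the azide chain ends up on N8?

A: The terminal one. On the left N8 and N5 share no bond; on the right they are bonded, so N8-N5 forms. The drawn product holds a five-membered ring of four nitrogens and one carbon.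

B: Do the substituents take part?

A: The drawing keeps them in place. The methyl group stays on N8, the difluoromethyl group stays on C9, and both fluorines stay on their carbon.

B: Is the new bond the whole change?

A: Bond orders are Wiberg bond orders in the IAO basis. On that measure further bonds change in order, all of them inside the new ring: C9-N6, N8-C9 and N4-N5. In the drawing, with the ring in its Kekulé form, N4-N5 is double on both sides, while N6-N4 drops from double to single.

B: Then three things are open. In how many stages do these bonds change? Where on the path does the transition state lie? How high is the barrier?

A: Take the stages at once. Along the path the bonds change in one stage.

B: Then follow the path from the reactant end. What is there to look at?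

A: The pair N8 and N5, where the new bond has to appear. What follows is electronic energy at B3LYP-D3(BJ)/def2-SVP in the gas phase wherever nothing else is named, with each barrier counted from the minimum at the reactant end of the path. In the calculation, at 25% of the stretch of the path in which the bonds change the electronic energy at B3LYP-D3(BJ)/def2-SVP in the gas phase is 13.4 kcal/mol above the minimum at the reactant end of the path, with N8-N5 at 2.28 Å (bond order 0.27).

B: Where is the top, and how high?

A: The transition state comes at 33% of the stretch of the path in which the bonds change. Judged by how far the bond changes have come, the transition state is early. The climb comes out as a 13.6 kcal/mol barrier in electronic energy above the minimum at the reactant end of the path at B3LYP-D3(BJ)/def2-SVP in the gas phase, beside a 13.8 kcal/mol barrier in electronic energy above the minimum at the reactant end of the path at ωB97M-V/def2-TZVP//B3LYP-D3(BJ)/def2-SVP in the gas phase.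

B: Where on the path is the new bond halfway?

A: N8-N5 is half changed at 59% of the stretch of the path in which the bonds change.

B: And how does the same pair look further on?

A: Stay with N8 and N5 once more. Along the computed path, at 75% of the stretch of the path in which the bonds change the electronic energy at B3LYP-D3(BJ)/def2-SVP in the gas phase is 3.1 kcal/mol above the minimum at the reactant end of the path, with N8-N5 at 1.69 Å (bond order 0.86). At 75% of that stretch the path is not yet at its end: the energy there lies 20.2 kcal/mol above the minimum at the product end of the path. The step has a reaction energy in electronic energy between the minima at the two ends of the path at B3LYP-D3(BJ)/def2-SVP in the gas phase that comes to -17.1 kcal/mol.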